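How much does it matter for the barrier of this ring closure which of two calculations I read, and what do I allow for on a next step of its class?

Look at what sits on the reacting atoms in the drawing: `CC(=O)c1ccc(/[N:5]=[C:6](\C)[N-:8][N+:9]#[C:3]C)cc1>>CC(=O)c1ccc(-[n:5]2[c:3](C)[n:9][n:8][c:6]2C)cc1`.

The step drawn here, read from left to right, is a ring closure of an N-imidoyl nitrile imine to a 4H-1,2,4-triazole.

C3 carries a methyl group and is joined by a triple bond to N9, which bears the formal positive charge. N5, the other reacting atom, carries a benzene ring with an acetyl group para to it, and it is joined by a double bond to C6. C6 carries a second methyl group and links N5 to N8. N8 bears the formal negative charge and is bonded to N9. Reading along the chain, the atoms run N5, C6, N8, N9, C3, with the two reacting atoms at its two ends. The reactant as a whole is neutral.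

One bond is drawn as new: C3-N5 forms and closes the chain on itself. The other changes lie in the bonds along the chain. Written with localised bonds, the product has a double bond at C3-N9, where the reactant has a triple bond. C6-N5 drops to a single bond. N8-C6 rises to a double bond. The product is a neutral five-membered ring of three nitrogens and two carbons, and both formal charges are gone. In it, C3 bears its methyl group between N5 and N9, and N5 bears the benzene ring between C3 and C6.

Geometries from B3LYP-D3(BJ)/def2-SVP; on them electronic energies in the gas phase, barriers from the reactant at its lowest located minimum. Between B3LYP/def2-SVP and B3LYP-D3(BJ)/def2-SVP this step's barrier moves by -1.3 kcal/mol: from 6.7 kcal/mol to 5.4 kcal/mol. The 65 steps of its class computed alike show -1.5 kcal/mol in the median for that change, eight of ten between -1.7 kcal/mol and -1.1 kcal/mol: this step lies inside that span. Take what B3LYP/def2-SVP gives for the barrier of a next step computed alike, add the class's median, and the result estimates the B3LYP-D3(BJ)/def2-SVP barrier within an allowance of 0.4 kcal/mol: eight of ten or more of the counted steps lay inside. Left as they are, this step's two barriers are 1.3 kcal/mol apart; the sum with the median, 5.2 kcal/mol, is 0.2 kcal/mol off, within the allowance. This step is one of the 65 steps counted.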